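Question: what does this step do to its bonds, and what barrier does it have?

The reactant `CC(C)Cc1cc[c:1]([C:3](=O)[N:7]=[N+:8]=[N-:4])cc1` has a six-membered carbon ring with two substituents opposite each other. One is an isobutyl group, joined to the ring through its methylene carbon. The other stands on ring carbon C1 and is an acyl azide group: C1 is bonded to the carbonyl carbon C3, C3 bears the carbonyl oxygen and N7, and N7 begins the chain of nitrogen atoms N7, N8, N4. As drawn, N7 is doubly bonded to N8, N8 is doubly bonded to N4, N8 carries a positive formal charge and N4 a negative one. The reaction as drawn is `CC(C)Cc1cc[c:1]([C:3](=O)[N:7]=[N+:8]=[N-:4])cc1>>CC(C)Cc1cc[c:1]([N:7]=[C:3]=O)cc1.[N:8]#[N:4]`. As drawn, from left to right, this step is a Curtius rearrangement.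

C1 keeps its two ring neighbours and exchanges its third. The C1-C3 bond breaks and the C1-N7 bond forms, so N7 takes the place of C3 on the ring. The N7-N8 bond also breaks, so N8 and N4 leave as a separate molecule. Two bonds break and one forms, while two others change their order. The carbonyl oxygen stays on C3, and the isobutyl group and the remaining ring atoms keep their bonds as drawn. The product `CC(C)Cc1cc[c:1]([N:7]=[C:3]=O)cc1` is an isocyanate: the C3-N7 bond rises to a double bond, so N7 now bears the ring at C1 and C3, and C3 bears a double bond to N7 and a double bond to oxygen. The N8-N4 bond rises to a triple bond in neutral dinitrogen, `N#N`.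

Barriers from the reactant at its lowest located minimum, in electronic energy, in the gas phase, on geometries optimised at B3LYP-D3(BJ)/def2-SVP. At M06-2X/def2-TZVP this step's barrier is 36.2 kcal/mol, at ωB97M-V/def2-TZVP 32.1 kcal/mol: a move by -4.1 kcal/mol. Eight of ten of the 203 steps of its class computed alike show a move between -4.3 kcal/mol and -3.4 kcal/mol, with a median of -3.8 kcal/mol: this step lies inside that span. In eight of ten or more of these steps the class's median, added to the barrier at M06-2X/def2-TZVP, gave the barrier at ωB97M-V/def2-TZVP to within 0.5 kcal/mol: on a next step of the class computed alike allow for that much. Held against this step: the sum, 32.4 kcal/mol, lies 0.3 kcal/mol from the barrier at ωB97M-V/def2-TZVP, 32.1 kcal/mol: inside the allowance.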